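`CCC[C:9]1=[C:2](C#N)[C@H:1]2O[C@@H:8]1[CH:3]=[CH:7]2`

Trust nothing yet; look at what is drawn. C2 carries a cyano group and C9 a propyl group, and a double bond joins C2 to C9. C1 and C8 are bridgehead carbons: one oxygen atom spans them, and each holds a hydrogen. C1 is bonded to C2 and C7, and C8 is bonded to C9 and C3. C3 and C7 are joined by a double bond as well. The reaction as drawn is `CCC[C:9]1=[C:2](C#N)[C@H:1]2O[C@@H:8]1[CH:3]=[CH:7]2>>CCC[C:9]#[C:2]C#N.o1[cH:1][cH:7][cH:3][cH:8]1`. As drawn, from left to right, this step is a retro-Diels-Alder loss of an alkyne from a 7-oxanorbornadiene to a furan. Two bonds break, C1-C2 and C8-C9. On the right of the arrow, C9 and C2 stand in a triple bond beside the cyano group, and C1, C7, C3 and C8 share a five-membered ring with the oxygen.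

Does the drawing say how those two bonds give way? The forecaster reasoned that the two bonds were not equivalent. It argued that the cyano group on C2 would stabilise negative charge or radical character as C1-C2 loosened, while the propyl group on C9 would offer little. The forecaster expected C1-C2 to run ahead of C8-C9 for that reason. It expected both bonds to pass through a single saddle point in one continuous stage, with no intermediate. The forecaster argued that a facile forward addition to the cyano-bearing alkyne would keep the barrier of the reverse step moderate. It reasoned that the transition state should sit roughly midway. The bridge bonds would have to stretch before the furan ring paid anything back, and the release of furan should keep the saddle point from coming late.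

A sceptic asks for lengths, and for the terms they come in: what follows is electronic energy at B3LYP-D3(BJ)/def2-SVP in the gas phase wherever nothing else is named, with each barrier counted from the minimum at the reactant end of the path. Charges are IAO charges and bond orders are Wiberg bond orders in the IAO basis.

How long are C1-C2 and C8-C9 near the start of the stretch? 3% into the stretch of the path in which the bonds change, the electronic energy at B3LYP-D3(BJ)/def2-SVP in the gas phase stands at 8.5 kcal/mol above the minimum at the reactant end of the path; C1-C2 is 1.72 Å long (bond order 0.84), C8-C9 is 1.60 Å long (0.92).

Where does the transition state lie? The transition state lies at 49% of the stretch of the path in which the bonds change.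

And what do C1-C2 and C8-C9 show there? 49% into the stretch of the path in which the bonds change, the electronic energy at B3LYP-D3(BJ)/def2-SVP in the gas phase stands at 31.4 kcal/mol above the minimum at the reactant end of the path; C1-C2 is 2.33 Å long (bond order 0.29), C8-C9 is 1.99 Å long (0.47).

The position next: the blind forecast that the transition state would be central holds: the two breaking bonds have made 60% of their change in bond order at the transition state, on average: by that measure (under 40% early, over 60% late) it is central; where it lies on the way, in per cent of the stretch, is another measure.

Do C1-C2 and C8-C9 change one after the other? C1-C2 reaches half of its change at 35% of the stretch of the path in which the bonds change. Alongside it, C8-C9 reaches half of its change at 49% of that stretch. At the transition state, C8-C9 is less advanced than C1-C2. On the sequence of the two bonds, the blind forecast that C1-C2 would change before C8-C9 along the path has the numbers leaning in its favour: they put C1-C2 ahead, though not by enough on every measure for a firm call. The forecast that the path would run in one stage holds: along the path the bonds change in one stage.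

How high is the barrier? The calculation gives a 39.1 kcal/mol barrier in electronic energy above the minimum at the reactant end of the path at ωB97M-V/def2-TZVP//B3LYP-D3(BJ)/def2-SVP in the gas phase. Beside it stands a 31.4 kcal/mol barrier in electronic energy above the minimum at the reactant end of the path at B3LYP-D3(BJ)/def2-SVP in the gas phase. The blind forecast of 28.0 kcal/mol for the barrier in electronic energy above the minimum at the reactant end of the path at B3LYP-D3(BJ)/def2-SVP in the gas phase lies 3.4 kcal/mol under the calculated value.

The point at 49% of the stretch of the path in which the bonds change is not the path's end: its energy stands 24.8 kcal/mol above the minimum at the product end of the path. Next comes a 6.6 kcal/mol reaction energy in electronic energy between the minima at the two ends of the path at B3LYP-D3(BJ)/def2-SVP in the gas phase.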